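`Clc1ccc([C:8]#[N+:7][S-:3])cc1.C[C:1]#[CH:6]>>C[c:1]1[c:8](-c2ccc(Cl)cc2)[n:7][s:3][cH:6]1`

`Clc1ccc([C:8]#[N+:7][S-:3])cc1.CO[C:1]#[CH:6]>>CO[c:1]1[c:8](-c2ccc(Cl)cc2)[n:7][s:3][cH:6]1`

Each of the two reactions drawn here, read from left to right, is a 1,3-dipolar cycloaddition of a nitrile sulfide to an alkyne.

One group is changed between the two structures: on C1 of the alkyne, the methyl member carries a methyl group and the methoxy member carries a methoxy group, bound to C1 through its oxygen. The changed group therefore sits directly on a reacting atom. The rest of the alkyne is the same in both: C1 is triple-bonded to C6, and C6 bears a hydrogen, which makes each alkyne terminal. The other molecule is one and the same nitrile sulfide in both reactions. Its C8 carries a para-chlorophenyl ring and is triple-bonded to N7, which bears a formal positive charge, and N7 is joined to S3, which bears a formal negative charge. Two bonds form: C8-C1 and S3-C6. No bond breaks as drawn. C8-N7 and C1-C6, both drawn triple in the reactants, end up as ring bonds in the products. Each product is an isothiazole, a five-membered ring holding one sulfur and one nitrogen. In that ring C8 carries the para-chlorophenyl ring, C6 carries its hydrogen, and C1 carries the methyl group or the methoxy group.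

The barriers are given at B3LYP-D3(BJ)/def2-SVP, in the gas phase, all of them; the two barriers have the same kind of zero: the separated molecules; which barrier is the lower is said only for gaps over 1.0 kcal/mol; both kinds of energy are computed on one set of geometries, optimised at B3LYP-D3(BJ)/def2-SVP, with the harmonic frequencies from there; the free energies are for 298.15 K, each molecule taken as an ideal gas at 1 atm; at the saddle point the two molecules move as one: of two molecules' translation and rotation only one molecule's is left, and the free energy counts that loss where the electronic energy does not.

In electronic energy the barrier is 9.9 kcal/mol for the methyl member and 7.9 kcal/mol for the methoxy member: the methoxy member has the lower barrier, by 2.0 kcal/mol.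

The methyl member comes to a barrier of 21.2 kcal/mol in free energy, the methoxy member to one of 20.0 kcal/mol; between the two lies a gap of 1.2 kcal/mol, the methoxy member being the lower.

With the change of the kind of energy the methyl member's barrier moves by +11.3 kcal/mol and the methoxy member's by +12.1 kcal/mol; taken as the methoxy member's barrier less the methyl member's, the gap is -2.0 kcal/mol in electronic energy and -1.2 kcal/mol in free energy, a move of 0.8 kcal/mol.

Among 343 counted pairs that 273 reactions of the class form, the median size of a barrier's move is 11.8 kcal/mol, that of a gap's move 0.4 kcal/mol; 1.0 kcal/mol or less is the move of eight gaps in ten; where the gap is called in electronic energy, in 116 pairs, the order holds in free energy in 84, turns in none and is too close to call in 32; this pair is among those counted.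

When a further pair of the class is taken up, the gap in free energy is usually found within 1.0 kcal/mol of the gap in electronic energy; a barrier by itself moves by 11.8 kcal/mol in the median, at least twice as far as a gap (0.4 kcal/mol); how true the harmonic treatment is lies outside these numbers.

The gap of this pair moves by 0.8 kcal/mol, which lies within the 1.0 kcal/mol that covers eight cases of ten; and the order stands: the lower barrier is the methoxy member's in electronic energy and in free energy.

How often such an estimate holds was counted on some computed cases of the class; for further cases it may hold less often.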